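Look at the two structures with me, with nothing else to go on. The forecaster pictured a three-atom unit adding across a carbon-carbon double bond so that a ring would close in a single event. Here is the whole reaction: `[CH:3]#[N+:9][O-:2].CC(=O)O[C:6]1=[CH:5]CCC1>>CC(=O)O[C@@:6]12CCC[C@@H:5]1[CH:3]=[N:9][O:2]2`. To fix the names, partner A is `[CH:3]#[N+:9][O-:2]`, which bears O2, C3 and N9, and partner B is `CC(=O)O[C:6]1=[CH:5]CCC1`, which bears C5 and C6. What can you read off the drawing? C3-C5 forms and O2-C6 forms. C6 bears the acetoxy group and sits in a five-membered carbocycle next to C5, which bears a hydrogen.

How did the reasoning go on from there? The forecaster reasoned that C5 would carry the greater share of the alkene's highest occupied orbital. It thought that the carbon end of the three-atom unit should be its more electrophilic terminus, so that the best overlap would develop between C3 and C5. The forecaster argued that the oxygen end would meet a carbon more encumbered and less willing to donate. From this it expected a shorter carbon-carbon contact and a clearly longer carbon-oxygen contact at the saddle point.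

And the barrier? The forecaster judged that the frontier gap would be small enough to keep the electronic climb low. It expected the cost of bringing two molecules together to be added on top of that climb. As for the position, the forecaster reasoned that the forming bonds would still be long at the saddle point, so the transition state should come early.

Now to the computed geometry. The reacting atoms form a ring of five atoms at the saddle point, which is marked by a single imaginary frequency of 445i cm-1. How long is the carbon-carbon contact there? The optimised structure has a C3-C5 distance of 2.19 Å at the transition state, against a C3-C5 distance of 1.50 Å at the product end of the path. On this length: the blind forecast of 2.15 Å for C3-C5 at the transition state is 0.04 Å shorter than the calculated value and counts as a hit. Turn next to the oxygen end. The calculation finds an O2-C6 distance of 2.48 Å, and the path ends with an O2-C6 distance of 1.43 Å at the product end of the path. The blind forecast of 2.50 Å for O2-C6 at the transition state is 0.02 Å longer than the calculated value and counts as a hit.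

How far have the bonds come? One convention is needed here: by bond order is meant the Wiberg bond order in the IAO basis, by charge the IAO charge, at B3LYP-D3(BJ)/def2-SVP. At the saddle point C3-C5 has made 30% of its change in bond order at the transition state, and O2-C6 has made 17% of its change in bond order. You can also note that on average the two forming bonds stand at 23% of their change in bond order. Where on the path does that put the saddle point? The blind forecast that the transition state would be early holds: this is an early transition state.

What remains is the height. Take note that energies are given in free energy (low modes after Grimme, 1 atm) at B3LYP-D3(BJ)/def2-TZVP//B3LYP-D3(BJ)/def2-SVP in the gas phase, unless something else is named, and a barrier is counted from the separated molecules. You can split the electronic climb between the two molecules: the electronic distortion energy of partner A at B3LYP-D3(BJ)/def2-SVP in the gas phase, 18.1 kcal/mol, is larger than that of partner B, 5.0 kcal/mol. Set against these costs stands an electronic interaction energy of -15.4 kcal/mol between the two distorted partners at the transition state at B3LYP-D3(BJ)/def2-SVP in the gas phase. The outcome of this bookkeeping is a barrier of 7.8 kcal/mol in electronic energy above the separated molecules at B3LYP-D3(BJ)/def2-SVP in the gas phase. The product side is reached with a -28.5 kcal/mol reaction energy in free energy (low modes after Grimme, 1 atm) between the separate, relaxed molecules of the two sides at B3LYP-D3(BJ)/def2-TZVP//B3LYP-D3(BJ)/def2-SVP in the gas phase. And the quantity you were waiting for? The computed result is a barrier of 23.4 kcal/mol in free energy (low modes after Grimme, 1 atm) above the separated molecules at B3LYP-D3(BJ)/def2-TZVP//B3LYP-D3(BJ)/def2-SVP in the gas phase. For that figure, the blind forecast of 22.0 kcal/mol for the barrier in free energy (low modes after Grimme, 1 atm) above the separated molecules at B3LYP-D3(BJ)/def2-TZVP//B3LYP-D3(BJ)/def2-SVP in the gas phase lies 1.4 kcal/mol under the calculated value and counts as a hit. For steps of this kind the more reliable ωB97M-V/def2-TZVP puts the reaction energy about 12 kcal/mol lower than B3LYP-D3(BJ)/def2-TZVP does, which would make it about -40 kcal/mol in free energy for this step.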